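Here is today's step, so read it with me from left to right: `FC(=C\Cl)/[CH:2]=[CH:3]\[CH:7]=[CH:6]/[CH3:5]>>F/C(=C\Cl)[CH2:2]/[CH:3]=[CH:7]\[CH:6]=[CH2:5]`. The forecaster pictured H5 bridging C2 and C5 at the transition state. It pictured the carbons between them as one delocalised array. As drawn, from left to right, this step is a [1,5]-sigmatropic hydrogen shift.

Before any numbers, look at what the drawing alone tells you. What sits where? C5 is a methyl carbon at one end of a chain of five carbons, running C5, C6, C7, C3, C2. C2 carries the alkene that bears the fluorine and the chlorine. Which bonds change? H5-C5 breaks and H5-C2 forms. Along the chain, C5-C6 and C7-C3 rise to double bonds, while C6-C7 and C3-C2 drop to single bonds. On the left, C2 belongs to three conjugated alkenes in a row. On the right, C2 is saturated, so the halogenated alkene stands apart from the remaining diene.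

Now put yourself in the forecaster's place. What barrier should you write down with only these structures in front of you? The forecaster reasoned that the hydrogen would have to be shared between two carbons at long distances. It thought that this sharing would fix the intrinsic part of the barrier. The forecaster expected the step to give up some conjugation at C2. It concluded that the step would be slightly uphill for that reason. It reasoned that this small penalty would come on top of the intrinsic value.

And the transition state, what should that look like? The forecaster expected both partial carbon-hydrogen bonds to be long and nearly equal. It reasoned that the forming bond would be marginally shorter because the step would be slightly uphill. It concluded that the transition state would be essentially central.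

So you have the forecast on the board, and you can turn to the calculation. One convention comes first: energies are given in electronic energy at ωB97M-V/def2-TZVP//B3LYP-D3(BJ)/def2-SVP in the gas phase, unless something else is named, and a barrier is counted from the reactant at its lowest located minimum. For this step the calculation gives a barrier of 40.5 kcal/mol in electronic energy above the reactant at its lowest located minimum at ωB97M-V/def2-TZVP//B3LYP-D3(BJ)/def2-SVP in the gas phase. The blind forecast of 37.0 kcal/mol for the barrier in electronic energy above the reactant at its lowest located minimum at ωB97M-V/def2-TZVP//B3LYP-D3(BJ)/def2-SVP in the gas phase lies 3.5 kcal/mol under the calculated value. The two sides of the arrow come with a 2.7 kcal/mol reaction energy in electronic energy between the separate, relaxed molecules of the two sides at ωB97M-V/def2-TZVP//B3LYP-D3(BJ)/def2-SVP in the gas phase.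

What about the distances? You start from H5-C5 at 1.10 Å at the reactant end of the path. The optimised saddle point has H5-C5 at 1.43 Å at the transition state. The forecast of 1.43 Å for H5-C5 is exactly the calculated value and counts as a hit. Now take the bond that forms, and look at the far end of the path, where you meet H5-C2 at 1.10 Å at the product end of the path. Back at the saddle point, the computed structure has H5-C2 at 1.46 Å at the transition state. The forecast of 1.41 Å for H5-C2 is 0.05 Å shorter than the calculated value and counts as a hit. H5-C2 at the transition state, 1.46 Å, and H5-C5, 1.43 Å, are about the same.

Stay at the saddle point for a second measure. Charges are IAO charges and bond orders are Wiberg bond orders in the IAO basis, at B3LYP-D3(BJ)/def2-SVP. The two bonds to the migrating hydrogen appear as H5-C2 with a bond order of 0.43 at the transition state and H5-C5 with a bond order of 0.46. Along the carbon chain you read C5-C6 with a bond order of 1.42 and C7-C3 with a bond order of 1.52. Beside them stand C6-C7 with a bond order of 1.40 and C3-C2 with a bond order of 1.30.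

Where does the charge sit? The migrating hydrogen carries a charge of 0.14 e on H5 at the reactant end of the path and a charge of 0.14 e on H5 at the transition state. For the carbon that gives it up, you read a charge of -0.39 e on C5 at the reactant end of the path and a charge of -0.34 e on C5 at the transition state. For the carbon that receives it, you read a charge of -0.17 e on C2 at the reactant end of the path and a charge of -0.23 e on C2 at the transition state.

How does the path run? The path has a single stage. Along the path H5-C5 and H5-C2 change together. And how far has each bond come? H5-C2 has covered 47% of the way to its product bond order at the transition state, and H5-C5 has covered 52% of the way to its product bond order. On average the two forming and breaking bonds stand at 49% of their change in bond order. At the transition state, H5-C5 and H5-C2 are about equally far along. That brings you to the look of the saddle point as a whole. The blind forecast that the transition state would be central holds: the transition state is central.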